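`[CH:6]#[N+:4][CH2-:5].Fc1c(F)c(F)c([C:9]#[CH:1])c(F)c1F`

C6-C1 and C5-C9 are the bonds to be made in `[CH:6]#[N+:4][CH2-:5].Fc1c(F)c(F)c([C:9]#[CH:1])c(F)c1F>>Fc1c(F)c(F)c([C:9]2=[CH:1][CH:6]=[N:4][CH2:5]2)c(F)c1F`, and the drawing breaks no bond outright: which atoms join, what does each carry, and how high is the barrier of the step?

The step drawn here, read from left to right, is a 1,3-dipolar cycloaddition of a nitrile ylide to an alkyne.

The ylide is a chain of three heavy atoms. C6 is its carbon end and carries one hydrogen; a triple bond joins it to N4, which bears the formal positive charge. N4 is singly bound to C5, a methylene end with the formal negative charge. The alkyne is a terminal one: C1 carries one hydrogen and is triply bound to C9, and C9 carries the aryl ring. That ring is a benzene ring of six carbons; five of them bear a fluorine atom and the sixth bears C9.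

The two molecules join end to end: C6 bonds to C1, the alkyne carbon with the hydrogen, and C5 bonds to C9, the alkyne carbon with the aryl ring. New in the product is a five-membered ring of C9, C1, C6, N4 and C5, free of formal charges. C1-C9 is a double bond in this ring, and a carbon-nitrogen double bond joins C6 and N4. C5 is now a ring methylene group, C1 and C6 each bear one hydrogen, and C9 bears the aryl ring.

In this class two molecules meet at the saddle point; its barriers here are measured from the separated molecules, at B3LYP-D3(BJ)/def2-SVP, gas phase, on that level's own geometries and harmonic frequencies. To the electronic barrier is added the change in zero-point energy, the energy that a molecule's vibrations keep even at absolute zero. +0.9 kcal/mol: that is the correction of this step, whose barrier is 3.3 kcal/mol in electronic energy and 4.2 kcal/mol with zero-point energy. 167 of this class's steps give a median correction of +0.9 kcal/mol; their middle four fifths span +0.5 kcal/mol to +1.2 kcal/mol; the step told here lies inside that range. On a further step of the class add 0.9 kcal/mol to the electronic barrier and keep a margin of 0.4 kcal/mol: that held in at least four of five counted steps. For this step the sum is 4.2 kcal/mol, the computed barrier 4.2 kcal/mol: a gap of 0.0 kcal/mol, inside the margin.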